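`CC(=O)N(C)c1c[cH:10][cH:11][cH:5][c:6]1[O:3][CH2:4][CH:2]=[CH2:1]`

The ether oxygen O3 sits on the ring carbon C6 and carries an allyl chain, C4, C2 and C1, with the double bond between C2 and C1. C6 has two ring neighbours. One is C5, which bears a hydrogen. The other is an unlabelled carbon that carries an amide nitrogen with a methyl and an acetyl group. From C5 the ring goes on through C11 and C10.

The reaction as drawn is `CC(=O)N(C)c1c[cH:10][cH:11][cH:5][c:6]1[O:3][CH2:4][CH:2]=[CH2:1]>>CC(=O)N(C)C1=C[CH:10]=[CH:11][C@@H:5]([CH2:1][CH:2]=[CH2:4])[C:6]1=[O:3]`.

As drawn, from left to right, this step is a Claisen-type [3,3]-sigmatropic rearrangement of an allyl vinyl or allyl aryl ether, sulfide or amine.

C5-C1 forms and O3-C4 breaks. C6-O3 rises to a double bond, as does C4-C2, and C2-C1 drops to a single bond. Inside the carbon ring, C5-C6 and C5-C11 each drop to a single bond, while C11-C10 gains double-bond character. The atoms O3, C4, C2, C1, C5 and C6 make up the ring of the transition state, and in the calculation that ring of six is a boat.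

From these structures one would expect a cyclic shift with both bond changes in one transition state, and so a single saddle on a path in one stage. The forecaster reasoned that the loss of the benzene ring would be the main cost of the barrier, and it expected the boat to add to that cost. The forecaster also argued that O3-C4 would stretch first, since the ring would donate into the forming carbonyl. With both bonds partly changed at the saddle, the transition state should be central.

The setting, unless another is named: electronic energy, B3LYP-D3(BJ)/def2-SVP, the gas phase, with a barrier measured from the minimum at the reactant end of the path. Bond orders are Wiberg bond orders in the IAO basis and charges are IAO charges.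

The two bonds to watch are O3-C4 and C5-C1, beginning near the start of the stretch. 1% of the way along the stretch of the path in which the bonds change, the electronic energy at B3LYP-D3(BJ)/def2-SVP in the gas phase lies 15.8 kcal/mol above the minimum at the reactant end of the path; C5-C1 measures 2.72 Å (bond order 0.02), O3-C4 measures 1.52 Å (0.86).

Does the path pass through one stage or several? The blind forecast that the path would run in one stage holds: along the path the bonds change in one stage.

Which of O3-C4 and C5-C1 moves first? The forecast that O3-C4 would change before C5-C1 along the path holds: along the path O3-C4 changes before C5-C1. O3-C4 has made half of its change by 36% of the stretch of the path in which the bonds change, and C5-C1 has made half of its change by 66% of that stretch.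

Where does the transition state lie? 55% of that stretch lies before the transition state. The blind forecast that the transition state would be central holds: the two forming and breaking bonds have made 54% of their change in bond order at the transition state, on average: by that measure (under 40% early, over 60% late) it is central; where it lies on the way, in per cent of the stretch, is another measure. Between the two bonds themselves, O3-C4 is further along than C5-C1 at the transition state.

How high is the saddle point? The calculation gives a 44.3 kcal/mol barrier at ωB97M-V/def2-TZVP//B3LYP-D3(BJ)/def2-SVP in the gas phase, in electronic energy, above the minimum at the reactant end of the path. The path itself has a 36.8 kcal/mol barrier at B3LYP-D3(BJ)/def2-SVP in the gas phase, in electronic energy, above the minimum at the reactant end of the path. The blind forecast of 34.0 kcal/mol for the barrier in electronic energy above the minimum at the reactant end of the path at B3LYP-D3(BJ)/def2-SVP in the gas phase lies 2.8 kcal/mol under the calculated value.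

Now C5-C1 and O3-C4 once more, on the descent. 99% of the way along the stretch of the path in which the bonds change, the electronic energy at B3LYP-D3(BJ)/def2-SVP in the gas phase lies 22.8 kcal/mol above the minimum at the reactant end of the path; C5-C1 measures 1.69 Å (bond order 0.85), O3-C4 measures 2.57 Å (0.02). From the point at 99% of that stretch the energy has 10.4 kcal/mol yet to fall to the minimum at the product end of the path. For the whole step the calculation finds a 12.4 kcal/mol reaction energy at B3LYP-D3(BJ)/def2-SVP in the gas phase, in electronic energy, between the minima at the two ends of the path.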